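The reactant `C[C@@H]1C=C(c2cccc([N+](=O)[O-])c2)CS1(=O)=O` is a five-membered ring with a sulfur atom that carries two oxygens. In the labelled form, `C[C@@H:5]1[CH:6]=[C:8](c2cccc([N+](=O)[O-])c2)[CH2:9][S:1]1(=O)=O`, S1 is bonded to C5 and C9. C5 bears a methyl group, and C9 is a methylene carbon. C8 stands next to C9, carries a meta-nitrophenyl group and is joined to C6 by a double bond.

The step as drawn is `C[C@@H:5]1[CH:6]=[C:8](c2cccc([N+](=O)[O-])c2)[CH2:9][S:1]1(=O)=O>>C/[CH:5]=[CH:6]/[C:8](c1cccc([N+](=O)[O-])c1)=[CH2:9].O=[S:1]=O`.

As drawn, from left to right, this step is a cheletropic loss of sulfur dioxide from a 3-sulfolene to a diene.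

C5-S1 and C9-S1 break. C5-C6 rises to a double bond, C8-C9 rises to a double bond, and C6-C8 drops to a single bond.

From these structures, the forecaster reasoned that conjugation developing in the diene should partly repay the breaking of the two carbon-sulfur bonds. It reasoned that the methyl group on C5 should ease cleavage at that carbon. The forecaster thought that the aryl group on C8 would extend the conjugation and slightly stabilise the transition state. For the overall energy, the forecaster reasoned that one net new pi bond and diene conjugation would replace the two carbon-sulfur bonds. It expected the sulfur-oxygen bonds to be stronger in free sulfur dioxide. The forecaster expected the aryl and methyl groups to stabilise the product diene, and it still expected the products to lie above the reactant in electronic energy.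

From here on, energies are given in electronic energy at ωB97M-V/def2-TZVP//B3LYP-D3(BJ)/def2-SVP in the gas phase, unless something else is named, and a barrier is counted from the reactant at its lowest located minimum.

The calculation assigns this step a 32.0 kcal/mol barrier in electronic energy above the reactant at its lowest located minimum at ωB97M-V/def2-TZVP//B3LYP-D3(BJ)/def2-SVP in the gas phase.

The blind forecast of 33.0 kcal/mol for the barrier in electronic energy above the reactant at its lowest located minimum at ωB97M-V/def2-TZVP//B3LYP-D3(BJ)/def2-SVP in the gas phase came out 1.0 kcal/mol too high, which counts as a hit.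

The same saddle point can be examined at other levels of theory.

With the saddle point and the minima on both sides kept as optimised at B3LYP-D3(BJ)/def2-SVP, the barrier in electronic energy above the reactant at its lowest located minimum in the gas phase comes to 19.0 kcal/mol at B3LYP-D3(BJ)/def2-SVP, 21.1 kcal/mol at B3LYP-D3(BJ)/6-31G(d), 26.9 kcal/mol at ωB97X-D/6-311+G(d,p), 27.3 kcal/mol at ωB97X-D/def2-SVP and 32.0 kcal/mol at ωB97M-V/def2-TZVP.

Set against B3LYP-D3(BJ)/def2-SVP, B3LYP-D3(BJ)/6-31G(d)//B3LYP-D3(BJ)/def2-SVP raises the barrier, counted from the reactant at its lowest located minimum, by 2.1 kcal/mol, both in electronic energy in the gas phase.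

Next, set against B3LYP-D3(BJ)/def2-SVP, ωB97X-D/6-311+G(d,p)//B3LYP-D3(BJ)/def2-SVP raises the barrier, counted from the reactant at its lowest located minimum, by 7.9 kcal/mol, both in electronic energy in the gas phase.

Then, set against B3LYP-D3(BJ)/def2-SVP, ωB97X-D/def2-SVP//B3LYP-D3(BJ)/def2-SVP raises the barrier, counted from the reactant at its lowest located minimum, by 8.3 kcal/mol, both in electronic energy in the gas phase.

The step leads to the diene and sulfur dioxide.

The path has a 13.0 kcal/mol reaction energy in electronic energy between the minima at the two ends of the path at ωB97M-V/def2-TZVP//B3LYP-D3(BJ)/def2-SVP in the gas phase.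

It also has a 1.3 kcal/mol reaction energy in electronic energy between the minima at the two ends of the path at B3LYP-D3(BJ)/def2-SVP in the gas phase.

The separated products define a 17.2 kcal/mol reaction energy in electronic energy between the separate, relaxed molecules of the two sides at ωB97M-V/def2-TZVP//B3LYP-D3(BJ)/def2-SVP in the gas phase.

The blind forecast of 8.0 kcal/mol for the reaction energy in electronic energy between the separate, relaxed molecules of the two sides at ωB97M-V/def2-TZVP//B3LYP-D3(BJ)/def2-SVP in the gas phase came out 9.2 kcal/mol too low.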